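`C[C:6](=N)[CH3:8].C[NH:7]C`

Look at four atoms, C6, C8, H7 and N7: at the saddle point of this step they form a ring of four atoms, and all the bonds that change lie in that ring. You start from this reaction: `C[C:6](=N)[CH3:8].C[NH:7]C>>[H]/N=[C:6](/C)[N:7](C)C.[CH4:8]`. This step is classed by the bonds that change in it: a carbon-hydrogen bond forms, a carbon-nitrogen bond forms, a carbon-carbon bond breaks and a hydrogen-nitrogen bond breaks; the other members are steps that start from two molecules, taken from a public data set and computed anew, that share this pattern. Of a structure only the changing bonds, and which of them have an atom in common, decide on membership; 10 non-hydrogen atoms is the largest member's size.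

What are the two molecules? On one side stands `C[C:6]([CH3:8])=N`, the imine of acetone: C6 carries a double bond to a nitrogen with one hydrogen on it, and two methyl groups, of which C8 is one. Its partner, `C[NH:7]C`, is dimethylamine: N7 carries two methyl groups and the hydrogen H7. Neither molecule holds a ring, and neither carries a formal charge. Which bonds change at C6? C8-C6 breaks, so C6 gives up one methyl group, and N7-C6 forms. And at H7? N7-H7 breaks and H7-C8 forms, so the hydrogen of the amine ends on the carbon of the departing methyl group. What comes out? One product is `[H]/N=[C:6](/C)[N:7](C)C`, an amidine: C6 now bears N7 where C8 stood, and N7 bears three carbons and no hydrogen. Beside it stands `[CH4:8]`, methane, with four hydrogens on C8.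

The two barriers are taken from the separated molecules; one level serves throughout, B3LYP-D3(BJ)/def2-SVP, for geometries and harmonic frequencies too; free energies are for ideal gases at 1 atm each, 298.15 K; in this class two molecules meet at the saddle point. A free energy of activation holds more than the electronic barrier: the changes in zero-point energy and thermal enthalpy, and the entropy change times minus the temperature. This step's barrier: 69.5 kcal/mol in electronic energy, 80.2 kcal/mol in free energy; the correction is +10.7 kcal/mol. By itself the entropy term is +12.8 kcal/mol: two molecules that moved freely are one unit at the saddle point, and that motion is now vibration. Counted over 88 of the class's steps, the correction has a median of +9.7 kcal/mol; the middle four fifths reach from +8.3 kcal/mol to +11.2 kcal/mol; the step told here lies inside that range. With only the electronic barrier of a further step in hand: add 9.7 kcal/mol, keep 1.5 kcal/mol as margin; at least four of five counted steps lay inside. 69.5 kcal/mol plus 9.7 kcal/mol makes 79.2 kcal/mol; computed: 80.2 kcal/mol; the gap, 1.0 kcal/mol, lies inside the margin.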